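Two new bonds have to be made in `COC(=O)[c:2]1[cH:7][cH:1]oc(=O)[cH:6]1.CO[C:9]#[C:8]C>>COC(=O)[C:2]1=[CH:7][C@@H:1]2OC(=O)[C@H:6]1[C:9](OC)=[C:8]2C`: C6-C9 and C1-C8, and no bond has to be broken outright. The step drawn here, read from left to right, is a Diels-Alder reaction of a 2-pyrone with an alkyne. The ring on the left is a six-membered lactone: the ring oxygen links C1 to the carbonyl carbon, and that carbon is bonded to C6. The ring continues from C6 through C2 and C7 to C1, with a double bond between C6 and C2 and another between C7 and C1. C1 carries a hydrogen and the ring oxygen, and C6 carries a hydrogen and the carbonyl carbon. C2 bears a methyl ester group, and C7 bears a hydrogen. The second molecule is an open-chain alkyne: the triple bond C9-C8 has a methoxy group on C9 and a methyl group on C8. On the product side, C6-C2 drops to a single bond, C7-C1 drops to a single bond, C2-C7 rises to a double bond, and C9-C8 drops to a double bond. The product is a bicyclic lactone with C1 and C6 as its bridgeheads, both drawn with a defined configuration. C1 has single bonds to hydrogen, the ring oxygen, C7 and C8; C6 has single bonds to hydrogen, the carbonyl carbon, C2 and C9. Three two-atom bridges connect the bridgeheads: C7 and C2, with the ester group on C2; C8 and C9, with the methyl group on C8 and the methoxy group on C9; and the ring oxygen with the carbonyl carbon. Any two bridges make, with the bridgeheads, a six-membered ring. By reaction energy is meant the difference between the separate, relaxed molecules of the two sides; one set of geometries, optimised at B3LYP-D3(BJ)/def2-SVP, serves both levels; all energies are electronic energies in the gas phase. This step's reaction energy is -46.0 kcal/mol at B3LYP-D3(BJ)/def2-SVP and -39.4 kcal/mol at B3LYP-D3(BJ)/def2-TZVP; the shift is +6.6 kcal/mol. In this class, with 389 steps counted, the median shift is +7.0 kcal/mol, with eight of ten between +6.3 kcal/mol and +8.0 kcal/mol; this step is among those counted and lies inside that span. For a further step of this class, its reaction energy at B3LYP-D3(BJ)/def2-SVP plus 7.0 kcal/mol stands for the one at B3LYP-D3(BJ)/def2-TZVP, give or take 1.0 kcal/mol (how far the span above reaches from its median); that margin is on the change of level alone. Applied to this step, the rule turns -46.0 kcal/mol into -39.0 kcal/mol (plus 7.0 kcal/mol); the calculation at B3LYP-D3(BJ)/def2-TZVP has -39.4 kcal/mol; 0.4 kcal/mol apart, inside the margin. This step's reaction energy is better taken from ωB97M-V/def2-TZVP, which on the same geometries gives -48.4 kcal/mol.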